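`C[S@@:8](=[O:1])[CH2:2]/[CH:3]=[CH:4]/c1ccc(Br)cc1`

Take the bonds C4-O1 and C2-S8, one to make and one to break, and find them in this reaction: `C[S@@:8](=[O:1])[CH2:2]/[CH:3]=[CH:4]/c1ccc(Br)cc1>>C[S:8][O:1][C@H:4](c1ccc(Br)cc1)[CH:3]=[CH2:2]`. The step drawn here, read from left to right, is a [2,3]-sigmatropic rearrangement of an allylic sulfoxide or selenoxide (the Mislow-Evans type).

What do you have on the left? A sulfoxide: S8 carries a methyl group, the oxygen O1 on a double bond, and a chain attached through the methylene carbon C2. S8 is drawn as a stereocentre. From C2 the chain runs to C3, and C3 and C4 share a double bond, drawn trans. C4 carries one hydrogen and a phenyl ring with bromine para to the chain.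

And on the right? A sulfenate ester: S8 keeps its methyl group and has a single bond to O1, and O1 is bound to C4. You now find the stereocentre at C4, which bears hydrogen, the bromophenyl ring, O1 and C3. C3 and C2 make up a terminal vinyl group.

Which bonds differ between the two sides? C4-O1 is the new bond, and C2-S8 is lost. C3-C2 rises to a double bond, while C4-C3 drops to a single bond, and S8-O1 drops to a single bond as well. At the transition state, S8, O1, C4, C3 and C2 form a ring of five atoms.

Electronic energies in the gas phase are used throughout; each reaction energy is taken between the reactant and the product, each at its lowest located minimum; the geometries come from B3LYP-D3(BJ)/def2-SVP and stay the same at both levels. The reaction energy of this step is -4.8 kcal/mol at B3LYP-D3(BJ)/def2-SVP, 7.1 kcal/mol at B3LYP-D3(BJ)/def2-TZVP; that is a shift of +11.9 kcal/mol; so the reaction energy changes sign with the level. Within the class, over 191 counted steps, the same change of level shifts the reaction energy by +11.6 kcal/mol in the median, by +6.4 kcal/mol to +13.1 kcal/mol in eight of ten; among those counted, this step lies inside that span. For a further step in this class, the reaction energy at B3LYP-D3(BJ)/def2-TZVP is estimated as the one at B3LYP-D3(BJ)/def2-SVP plus 11.6 kcal/mol, usually to within 5.2 kcal/mol, as far as that span reaches from the median; it is the shift's spread that the margin measures: how near either level comes to the true value is another matter. This step by the rule: -4.8 kcal/mol plus 11.6 kcal/mol comes to 6.8 kcal/mol; the value computed at B3LYP-D3(BJ)/def2-TZVP is 7.1 kcal/mol, a gap of 0.3 kcal/mol, inside the margin; the rule aside, 11.9 kcal/mol separates the value at B3LYP-D3(BJ)/def2-SVP from the value at B3LYP-D3(BJ)/def2-TZVP.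

How often such an estimate holds was counted on some computed cases of the class; for further cases it may hold less often.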